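Reading the drawing, `COC(=O)C[C:9](CC(=O)OC)=[CH:2][CH2:1][N:4]=[N+:7]=[N-:8]>>COC(=O)C[C:9](CC(=O)OC)([CH:2]=[CH2:1])[N:8]=[N+:7]=[N-:4]`, I start at C9: it carries two like arms, each a methylene with a methyl ester on it, and a double bond to C2, which bears one hydrogen. C1 is the methylene next to C2, and it holds the azide through N4; N7 is the middle nitrogen and N8 the terminal one. On the product side, N8 sits on C9, the two ester arms are still there, C2 and C1 end in a methylene, and N4 is the terminal nitrogen. So N8-C9 forms and N4-C1 breaks, while C1-C2 rises to a double bond and C2-C9 drops to a single bond. As drawn, from left to right, this step is a [3,3]-sigmatropic shift of an allylic azide (Winstein rearrangement).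

Before I plan around a shift like this, I want a number for its barrier. How high is the saddle point? How far does that number differ from level to level? What separates the two ends of the step? The saddle point and the minima on both sides were optimised at B3LYP-D3(BJ)/def2-SVP, and every other level here is a single point on those structures. For what comes next, energies are given in electronic energy at B3LYP-D3(BJ)/def2-SVP in the gas phase, unless something else is named, and a barrier is counted from the reactant at its lowest located minimum. Where the structures were found, the step has a 25.1 kcal/mol barrier above the reactant at its lowest located minimum, in electronic energy at B3LYP-D3(BJ)/def2-SVP in the gas phase.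

Now the single points, one functional after another. Keeping the functional and changing the basis set, the step has a 22.3 kcal/mol barrier above the reactant at its lowest located minimum, in electronic energy at B3LYP-D3(BJ)/def2-TZVP//B3LYP-D3(BJ)/def2-SVP in the gas phase. Three levels use a second functional, each with its own basis set. The first of them gives a 26.9 kcal/mol barrier above the reactant at its lowest located minimum, in electronic energy at M06-2X/6-31G(d)//B3LYP-D3(BJ)/def2-SVP in the gas phase. The second gives a 26.5 kcal/mol barrier above the reactant at its lowest located minimum, in electronic energy at M06-2X/6-311+G(d,p)//B3LYP-D3(BJ)/def2-SVP in the gas phase. The third gives a 26.6 kcal/mol barrier above the reactant at its lowest located minimum, in electronic energy at M06-2X/def2-TZVP//B3LYP-D3(BJ)/def2-SVP in the gas phase. A third functional closes the series with a 28.5 kcal/mol barrier above the reactant at its lowest located minimum, in electronic energy at ωB97X-D/6-311+G(d,p)//B3LYP-D3(BJ)/def2-SVP in the gas phase.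

Next, the two ends of the step, in the same order of levels. The structures' own level has a reaction energy between the reactant and the product, each at its lowest located minimum, in electronic energy at B3LYP-D3(BJ)/def2-SVP in the gas phase that comes to 2.2 kcal/mol. Its partner with the other basis set has a reaction energy between the reactant and the product, each at its lowest located minimum, in electronic energy at B3LYP-D3(BJ)/def2-TZVP//B3LYP-D3(BJ)/def2-SVP in the gas phase that comes to 2.3 kcal/mol. From the second functional comes a reaction energy between the reactant and the product, each at its lowest located minimum, in electronic energy at M06-2X/6-31G(d)//B3LYP-D3(BJ)/def2-SVP in the gas phase that comes to 0.7 kcal/mol. Its next basis set brings a reaction energy between the reactant and the product, each at its lowest located minimum, in electronic energy at M06-2X/6-311+G(d,p)//B3LYP-D3(BJ)/def2-SVP in the gas phase that comes to 0.4 kcal/mol. Its remaining one brings a reaction energy between the reactant and the product, each at its lowest located minimum, in electronic energy at M06-2X/def2-TZVP//B3LYP-D3(BJ)/def2-SVP in the gas phase that comes to 0.5 kcal/mol. The third functional has a reaction energy between the reactant and the product, each at its lowest located minimum, in electronic energy at ωB97X-D/6-311+G(d,p)//B3LYP-D3(BJ)/def2-SVP in the gas phase that comes to 2.1 kcal/mol.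

That leaves the barrier at each level measured from the level that found the structures. Starting with the same functional, set against B3LYP-D3(BJ)/def2-SVP, B3LYP-D3(BJ)/def2-TZVP//B3LYP-D3(BJ)/def2-SVP lowers the barrier, counted from the reactant at its lowest located minimum, by 2.8 kcal/mol, both in electronic energy in the gas phase. Turning to the second functional, set against B3LYP-D3(BJ)/def2-SVP, M06-2X/6-31G(d)//B3LYP-D3(BJ)/def2-SVP raises the barrier, counted from the reactant at its lowest located minimum, by 1.8 kcal/mol, both in electronic energy in the gas phase. With its next basis set, set against B3LYP-D3(BJ)/def2-SVP, M06-2X/6-311+G(d,p)//B3LYP-D3(BJ)/def2-SVP raises the barrier, counted from the reactant at its lowest located minimum, by 1.4 kcal/mol, both in electronic energy in the gas phase. With its remaining basis set, set against B3LYP-D3(BJ)/def2-SVP, M06-2X/def2-TZVP//B3LYP-D3(BJ)/def2-SVP raises the barrier, counted from the reactant at its lowest located minimum, by 1.5 kcal/mol, both in electronic energy in the gas phase. Finally, for the third functional, set against B3LYP-D3(BJ)/def2-SVP, ωB97X-D/6-311+G(d,p)//B3LYP-D3(BJ)/def2-SVP raises the barrier, counted from the reactant at its lowest located minimum, by 3.4 kcal/mol, both in electronic energy in the gas phase.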